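The structures as drawn: `C[C:5](C)=[O+:2][O-:1].C[NH:3]CCC#N>>C[C:5](C)([O:2][OH:1])[N:3](C)CCC#N`. C5 carries two methyl groups and is doubly bonded to O2, which bears a positive formal charge. O2 is joined to O1, the terminal oxygen, which bears a negative formal charge. N3 carries a methyl group, H3 and a chain of two methylene units that ends in a cyano group. None of the bonds of the cyano group changes.

The step drawn here, read from left to right, is an addition of an N-H bond across a carbonyl oxide.

Partner A is `C[C:5](C)=[O+:2][O-:1]`, which bears O1, O2 and C5, and partner B is `C[NH:3]CCC#N`, which bears N3 and H3.

What has to change? C5-N3 forms, O1-H3 forms and N3-H3 breaks, while C5-O2 drops to a single bond. C5 ends with four single bonds, to its two methyl groups, O2 and N3. N3 ends with three carbon neighbours, and O1 ends bearing the former H3. Does the hydrogen travel in the same event that joins N3 to C5, or does an intermediate stand between them?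

The path has a single stage.

What does the saddle point look like? The optimised structure has lengths of 2.03 Å for C5-N3 and 1.59 Å for O1-H3 and 1.09 Å for N3-H3 at the transition state. For scale, the path starts from an N3-H3 distance of 1.03 Å at the reactant end of the path and finishes with a C5-N3 distance of 1.47 Å at the product end of the path and an O1-H3 distance of 0.98 Å.

How far has each bond come? For this question, charges are IAO charges and bond orders are Wiberg bond orders in the IAO basis, at B3LYP-D3(BJ)/def2-SVP. The saddle point carries C5-N3 with a bond order of 0.40 at the transition state, O1-H3 with a bond order of 0.21 and N3-H3 with a bond order of 0.69. C5-N3 has made 41% of its change in bond order, while O1-H3 has made 19% of its change in bond order. What about the two bonds to the moving hydrogen? Along the path O1-H3 and N3-H3 change together.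

Where does the saddle point lie between the two ends? The three forming and breaking bonds have made 26% of their change in bond order on average at the transition state, and the saddle point is early.

Which partner gives electrons? Partner B has given up 0.20 e of charge at the transition state, and partner A has taken up 0.20 e of charge at the transition state.

Now the energies: unless the sentence names something else, read every energy as electronic energy at PBE0-D3(BJ)/def2-TZVP on geometries from B3LYP-D3(BJ)/def2-SVP in the gas phase and every barrier as measured from the complex of the two partners. Bending each partner into its saddle shape has a price, so how is that price divided between them? The electronic distortion energy of partner A at B3LYP-D3(BJ)/def2-SVP in the gas phase, 19.5 kcal/mol, is larger than that of partner B, 5.1 kcal/mol. Against this stands an electronic interaction energy of -33.9 kcal/mol between the two distorted partners at the transition state at B3LYP-D3(BJ)/def2-SVP in the gas phase.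

How high is the climb from the complex? The calculation gives a barrier of 6.6 kcal/mol in electronic energy above the complex of the two partners at PBE0-D3(BJ)/def2-TZVP//B3LYP-D3(BJ)/def2-SVP in the gas phase.

And where does the step end? The path finishes with a reaction energy that comes to -25.7 kcal/mol in electronic energy between the minima at the two ends of the path at PBE0-D3(BJ)/def2-TZVP//B3LYP-D3(BJ)/def2-SVP in the gas phase.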